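What has to happen for `[CH:5]#[N+:2][NH-:3].CCC[CH:1]=[CH2:8]>>CCC[C@H:1]1[CH:5]=[N:2][NH:3][CH2:8]1` to go, and how high is the barrier on that path?

Start with the bonds. C5-C1 and N3-C8 are the two that form, and no bond breaks outright. C5-N2 drops to a double bond and C1-C8 drops to a single bond. N2-N3 is drawn single on both sides of the arrow.

Now take the two partners in turn. In `[CH:5]#[N+:2][NH-:3]` the chain of three heavy atoms runs C5, N2, N3. C5 carries one hydrogen and is triply bonded to N2, N2 bears the formal plus charge, and N3 carries one hydrogen and the formal minus charge. In `[CH2:8]=[CH:1]CCC` the double bond joins C1, which bears the propyl chain and one hydrogen, to C8, the methylene end.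

Each end of the three-atom chain pairs with one carbon of that double bond: C5 bonds to C1 and N3 bonds to C8. These pairings place the propyl chain in the product `CCC[C@H:1]1[CH:5]=[N:2][NH:3][CH2:8]1`. It stands on C1, the ring carbon joined to both C5 and C8. Walk around that ring as drawn and you pass C1, C5, N2, N3 and C8, five atoms in all. No formal charge remains in the drawing of the product, and C1 is drawn with a defined configuration. Count the hydrogens as well: C5, N3 and C1 have one each on both sides of the arrow, C8 has two on both sides, and no hydrogen changes its atom.

The step passes through one saddle point, where the reacting atoms form a ring of five atoms. The drawings carry you this far, and the height of that saddle point comes from the calculation.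

No structure was relaxed in a solvent: each number there rests on single points at the gas-phase geometries and is set against the gas phase; energies are electronic, at B3LYP-D3(BJ)/def2-SVP, the barrier counted from the complex of the two partners; 0.5 kcal/mol or less counts as about the same. The calculation gives this step a barrier of 10.9 kcal/mol in the gas phase. In acetonitrile the conductor-like model raises the barrier by 1.2 kcal/mol and SMD raises it by 0.5 kcal/mol: the second counts as about the same as in the gas phase. In toluene the conductor-like model raises the barrier by 0.7 kcal/mol and SMD raises it by 0.1 kcal/mol: the second counts as about the same as in the gas phase. Acetonitrile and toluene leave the barrier about where the other does, 0.5 kcal/mol apart, both in the conductor-like model. Charges are IAO charges. The labelled atoms are C5, N2 and N3 of `[CH:5]#[N+:2][NH-:3]` and C1 and C8 of `[CH2:8]=[CH:1]CCC`; at them C5-C1 and N3-C8 form, C5-N2 drops to a double bond and C1-C8 drops to a single bond, while N2-N3, drawn single on both sides, joins two of them. The labelled atoms bear 0.20 e less charge, whatever its sign, at the transition state than at the reactant end of the path. Of every 100 steps computed alike whose labelled atoms bear over 0.10 e less charge, signs aside, at the transition state, acetonitrile in the conductor-like model lowers the barrier in 31, leaves it about the same in 36 and raises it in 33: this step is one of the 33 with the higher barrier; in SMD acetonitrile leaves this step's barrier about the same.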